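Bonds to be made and broken in `C[C@@H]1[C@@H]([N+](=O)[O-])[C@@H:9]2[N:4]=[N:8][C@@:7]1(C)[N:5]=[N:1]2>>C[C@@H]1[C@@H]([N+](=O)[O-])[CH:9]=[N:4][N:8]=[C:7]1C.[N:1]#[N:5]`: C7-N5 and N1-C9 break, and no new bond forms between atoms that were apart. The rest is a change of bond order. C7-N8 rises to a double bond, C9-N4 rises to a double bond, N4-N8 drops to a single bond, and N5-N1 rises to the triple bond of dinitrogen.

Reading the reactant: C7 and C9 are the bridgeheads of a bicycle. One bridge is N4=N8, one is N5=N1, and the third is two ring carbons. Of those two carbons, the one on C7 carries a methyl group and the one on C9 carries the nitro group. C7 has a methyl group of its own. With the N1-N5 bridge gone, a six-membered ring remains: C7, N8, N4, C9 and the two ring carbons.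

As drawn, from left to right, this step is a retro-Diels-Alder loss of dinitrogen from the bicyclic adduct of an azine and an alkene.

The saddle point and the minima on both sides were optimised at B3LYP-D3(BJ)/def2-SVP, and every other level below is a single point on those geometries. Open questions: how high is the saddle point above the bicycle, what is the reaction energy, and how far do these numbers differ from level to level?

What follows is electronic energy at B3LYP-D3(BJ)/def2-SVP in the gas phase wherever nothing else is named, with each barrier counted from the reactant at its lowest located minimum.

Start with the level of the structures themselves. The calculation gives an 8.6 kcal/mol barrier in electronic energy above the reactant at its lowest located minimum at B3LYP-D3(BJ)/def2-SVP in the gas phase. For the whole step there is a reaction energy of -33.9 kcal/mol in electronic energy between the separate, relaxed molecules of the two sides at B3LYP-D3(BJ)/def2-SVP in the gas phase.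

Now the same basis set with the dispersion term left out. On the same geometries the step has an 8.4 kcal/mol barrier in electronic energy above the reactant at its lowest located minimum at B3LYP/def2-SVP//B3LYP-D3(BJ)/def2-SVP in the gas phase. Its counterpart for the whole step is a reaction energy of -39.0 kcal/mol in electronic energy between the separate, relaxed molecules of the two sides at B3LYP/def2-SVP//B3LYP-D3(BJ)/def2-SVP in the gas phase. At B3LYP-D3(BJ)/def2-SVP, in electronic energy, the D3(BJ) dispersion term moves the barrier, counted from the reactant at its lowest located minimum, by 0.2 kcal/mol, which counts as about the same.

Next, back to the dispersion-corrected functional, this time with another basis set. Here the step has a 7.3 kcal/mol barrier in electronic energy above the reactant at its lowest located minimum at B3LYP-D3(BJ)/def2-TZVP//B3LYP-D3(BJ)/def2-SVP in the gas phase. For the two sides I get a reaction energy of -39.1 kcal/mol in electronic energy between the separate, relaxed molecules of the two sides at B3LYP-D3(BJ)/def2-TZVP//B3LYP-D3(BJ)/def2-SVP in the gas phase. To note down: in electronic energy in the gas phase, the change from B3LYP-D3(BJ)/def2-SVP to B3LYP-D3(BJ)/def2-TZVP//B3LYP-D3(BJ)/def2-SVP lowers the barrier, counted from the reactant at its lowest located minimum, by 1.3 kcal/mol.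

Last comes another functional with another basis set. On those geometries the step has an 11.7 kcal/mol barrier in electronic energy above the reactant at its lowest located minimum at ωB97X-D/6-311+G(d,p)//B3LYP-D3(BJ)/def2-SVP in the gas phase. For the two sides there is a reaction energy of -35.8 kcal/mol in electronic energy between the separate, relaxed molecules of the two sides at ωB97X-D/6-311+G(d,p)//B3LYP-D3(BJ)/def2-SVP in the gas phase. Against the starting level, in electronic energy in the gas phase, the change from B3LYP-D3(BJ)/def2-SVP to ωB97X-D/6-311+G(d,p)//B3LYP-D3(BJ)/def2-SVP raises the barrier, counted from the reactant at its lowest located minimum, by 3.1 kcal/mol.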